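How does this open chain close up into a ring, and how high is the barrier on the way?

Good question, so let us take it slowly and begin with the bonds that have to be made and broken, reading the drawing from left to right: `CN(C)[C:8]([N-:7][N+:2]#[C:1]C)=[O:4]>>CN(C)[c:8]1[n:7][n:2][c:1](C)[o:4]1`. One bond is made, C1-O4, and the drawing marks no bond that breaks outright. Now read the left side atom by atom. C1 carries a methyl group and is drawn with a triple bond to N2, which bears the plus charge. N7 bears the minus charge and is joined to C8 by a single bond. C8 holds O4 by a double bond and also carries the dimethylamino group. C1 and O4 are the two ends of the chain that runs C1, N2, N7, C8, O4, so joining them closes the ring. The molecule on the right has a five-membered ring, and its formal charges are gone. O4 now links C1 and C8, while N2 and N7 stay bonded to each other on both sides. The methyl group stays on C1, and the dimethylamino group stays on C8.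

As drawn, from left to right, this step is a ring closure of an N-acyl nitrile imine to a 1,3,4-oxadiazole.

The neighbours of the new bond change as well. Drawn with alternating bonds in the ring, C8-O4 drops to a single bond, N7-C8 rises to a double bond, and C1-N2 goes from triple to double. So our task is to follow one new bond and its neighbours along the path. Bond orders are Wiberg bond orders in the IAO basis. For the climb, energies are given in electronic energy at B3LYP-D3(BJ)/def2-SVP in the gas phase, unless something else is named, and a barrier is counted from the minimum at the reactant end of the path. Along the path the bonds change in one stage.

Where does the transition state lie? The transition state lies at 30% of the stretch of the path in which the bonds change. Turn to C1 and O4: at 30% of the stretch of the path in which the bonds change the electronic energy at B3LYP-D3(BJ)/def2-SVP in the gas phase is 8.9 kcal/mol above the minimum at the reactant end of the path, with C1-O4 at 2.24 Å (bond order 0.22).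

How high is the barrier of this step? The calculation gives an 8.9 kcal/mol barrier in electronic energy above the minimum at the reactant end of the path at B3LYP-D3(BJ)/def2-SVP in the gas phase, set beside a 6.6 kcal/mol barrier in electronic energy above the minimum at the reactant end of the path at ωB97M-V/def2-TZVP//B3LYP-D3(BJ)/def2-SVP in the gas phase.

How far have the bond changes come at the transition state? Judged by how far the bond changes have come, the transition state is early.

And where does the new bond stand in its own change? C1-O4 reaches half of its change at 60% of the stretch of the path in which the bonds change.

Return to C1 and O4 beyond the barrier: at 97% of the stretch of the path in which the bonds change the electronic energy at B3LYP-D3(BJ)/def2-SVP in the gas phase is 15.1 kcal/mol below the minimum at the reactant end of the path, with C1-O4 at 1.48 Å (bond order 0.94).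

At 97% of that stretch the path is not yet at its end: the energy there lies 8.0 kcal/mol above the minimum at the product end of the path. The step as a whole has a -23.1 kcal/mol reaction energy in electronic energy between the minima at the two ends of the path at B3LYP-D3(BJ)/def2-SVP in the gas phase. With the geometries unchanged, a better level, ωB97M-V/def2-TZVP, gives this step a reaction energy of -32.1 kcal/mol.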